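`CC[C:3]#[N+:9][CH2-:6].C[Se][CH:1]=[CH2:4]`

The question is what exchanging the methylseleno group on C1 for a cyclopropyl group does to the barrier and the transition state of this ring closure.

The reaction as drawn is `CC[C:3]#[N+:9][CH2-:6].C[Se][CH:1]=[CH2:4]>>CC[C:3]1=[N:9][CH2:6][CH2:4][C@@H:1]1[Se]C`. The partner `CC[C:3]#[N+:9][CH2-:6]` has an ethyl group on C3 and a bare methylene end at C6, with N9 between them. The alkene is `C[Se][CH:1]=[CH2:4]` in one member and `C1CC1[CH:1]=[CH2:4]` in the other. C1 carries the varied group, and C4 is the bare methylene end. C3-C1 forms and C6-C4 forms in the same step. The change therefore sits directly on an atom that gains a bond. The product `CCC1=NCC[C@@H]1[Se]C` holds a five-membered ring.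

The forecaster reasoned that C6 would carry the reactive electron density and that the alkene would accept it. The group on C1 should then matter in two ways: how well it lowers the empty orbital of the alkene and how well it tolerates negative charge on C1. The forecaster thought that a cyclopropyl group would act as a donor through its ring bonds and would do little for either. It reasoned that selenium would pull the empty orbital down and would disperse negative charge gathering on C1. The forecaster concluded that the methylseleno alkene would have the lower barrier and guessed a figure for the gap between the two.

Energies are given in electronic energy at ωB97M-V/def2-TZVP//B3LYP-D3(BJ)/def2-SVP in the gas phase and a barrier is counted from the separated molecules, unless something else is named. As to the ranking of the two members, the blind forecast that the methylseleno member would have the lower barrier holds: the barrier in electronic energy above the separated molecules at ωB97M-V/def2-TZVP//B3LYP-D3(BJ)/def2-SVP in the gas phase for the cyclopropyl member, 6.7 kcal/mol, is higher than that for the methylseleno member, 4.1 kcal/mol. The blind forecast of 2.5 kcal/mol for the gap by which the methylseleno member would lie below the other, both barriers taken in electronic energy above the separated molecules at ωB97M-V/def2-TZVP//B3LYP-D3(BJ)/def2-SVP in the gas phase, came out 0.1 kcal/mol too small, which counts as a hit. Going from the methylseleno member to the cyclopropyl member, the barrier in electronic energy above the separated molecules at ωB97M-V/def2-TZVP//B3LYP-D3(BJ)/def2-SVP in the gas phase of the cyclopropyl member lies 2.6 kcal/mol above that of the methylseleno member.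

Now the transition states, where by bond order is meant the Wiberg bond order in the IAO basis, by charge the IAO charge, at B3LYP-D3(BJ)/def2-SVP. The transition state is early in both members. The group stands on C1. The bond to ask about next is C3-C1, and beside it C6-C4 at the other alkene end. C3-C1 at the transition state of the methylseleno member, 2.46 Å, and C6-C4, 2.48 Å, are about the same, and C6-C4 and C3-C1 are about equally far along at the transition state of the methylseleno member. Turning to the other member, C6-C4 at the transition state of the cyclopropyl member, 2.49 Å, is longer than C3-C1, 2.43 Å, and at the transition state of the cyclopropyl member, C6-C4 and C3-C1 are about equally far along. Across the pair, the two members are about the same in the C3-C1 distance, the C6-C4 distance, the charge on C3 and the charge on C6, all at the transition state.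

Next comes the atom that carries the group: the charge on C1 at the transition state of the cyclopropyl member, -0.14 e, is more positive than that at the transition state of the methylseleno member, -0.28 e. The other alkene end stands beside it, and the pair shows C4 with a charge of -0.31 e at the transition state of the methylseleno member and C4 with a charge of -0.33 e at the transition state of the cyclopropyl member.

The step ends at the ring product, and here the reaction energy in electronic energy between the separate, relaxed molecules of the two sides at ωB97M-V/def2-TZVP//B3LYP-D3(BJ)/def2-SVP in the gas phase for the methylseleno member, -79.5 kcal/mol, is lower than that for the cyclopropyl member, -77.7 kcal/mol. One further pair of barriers remains: the barrier in electronic energy above the separated molecules at B3LYP-D3(BJ)/def2-SVP in the gas phase for the cyclopropyl member, 4.1 kcal/mol, is higher than that for the methylseleno member, 1.8 kcal/mol.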